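At the reactant end of the path no bond has started to change, and two intact molecules are present. The reaction as drawn is `CC(C)O[C:6](=[O:9])[CH:4]=[C:8]=[O:1].Cl[C:2]#[CH:3]>>CC(C)O[c:6]1[o:9][c:2](Cl)[cH:3][c:8](=[O:1])[cH:4]1`. As drawn, from left to right, this step is a [4+2] cycloaddition of an alpha-oxoketene with an alkyne to a 4H-pyran-4-one.

The alpha-oxoketene `CC(C)O[C:6](=[O:9])[CH:4]=[C:8]=[O:1]` holds a cumulated chain of C4, C8 and O1, joined by two double bonds. C8, the central atom of that chain, carries no further substituent. C4 bears one hydrogen and is joined through a single bond to the ester carbon C6. C6 in turn carries the carbonyl oxygen O9 through a double bond and an isopropoxy group through a single bond. The four atoms O9, C6, C4 and C8 therefore make up a connected chain, and its two ends, O9 and C8, are the atoms that bond to the alkyne. The alkyne `[CH:3]#[C:2]Cl` has the triple bond C2-C3, with chlorine on C2 and hydrogen on C3.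

Two bonds form, and no bond breaks. O9-C2 forms between the ester oxygen and the chlorine-bearing carbon. C8-C3 forms between the central ketene carbon and the hydrogen-bearing carbon of the alkyne. The new bond O9-C2 thus has chlorine on its carbon end, and the isopropoxy group sits on C6, the neighbour of its oxygen end. The new bond C8-C3 has hydrogen on C3, while C8 carries O1 and its neighbour C4 carries hydrogen.

Every atom of both partners ends up in the product `CC(C)O[c:6]1[cH:4][c:8](=[O:1])[cH:3][c:2](Cl)[o:9]1`, which contains a six-membered ring of O9, C2, C3, C8, C4 and C6. Within that ring O9-C6 drops to a single bond, C6-C4 rises to a double bond, C4-C8 drops to a single bond, and C2-C3 drops to a double bond. C8-O1 is drawn as a double bond on both sides of the reaction, and in the product it is the carbonyl group of the ring. The chlorine remains on C2 and the isopropoxy group on C6, so the ring oxygen O9 stands between these two substituted carbons. C3 and C4, each with its hydrogen, flank the carbonyl carbon C8.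

At B3LYP-D3(BJ)/def2-SVP in the gas phase: electronic energies, counted from the complex of the two partners; a bond's progress is the share made of its change in Wiberg bond order between the path's two ends. This step's barrier is 20.6 kcal/mol and its reaction energy -49.3 kcal/mol. At the saddle point O9-C2 measures 2.26 Å (bond order 0.14) and C8-C3 measures 2.03 Å (bond order 0.37). The 244 steps of its class, computed alike, have a median of 24% for how far the two forming bonds have come at the saddle point, and eight of ten lie between 15% and 27%; here it is 24% on the mean: this step lies inside that span. These steps split at their median reaction energy, -58.4 kcal/mol: the more downhill half has its saddle points at a median of 23%, the other half at 25%: in this class the bonds have come less far at the saddle points of the more downhill steps; this step is of the less downhill half. Three classes computed alike, in the order of their median reaction energies, each with that median and with the median of how far the bonds have come at its saddle points: this step's class, 244 steps: -58.4 kcal/mol, 24%; a cycloreversion of a primary ozonide to a carbonyl oxide and a carbonyl compound, 32 steps: -10.1 kcal/mol, 54%; an uncatalysed transfer of two hydrogens from an alcohol to an imine, 76 steps: +3.8 kcal/mol, 52%. Over the steps of this step's class the bond in O9-C2's place is the further along at the saddle point in 0 of every 100, the one in C8-C3's place in 67; in 33 the two are level or no call can be made; in this step C8-C3 is the further along. Eight of ten or more of the steps of this step's class keep within 9 points of its median; allow for as much on a next step of the class; less far the more downhill that next step is.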